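The problem as it is set: for the step `C=[C:1]=[C:4](/[C-:3]=[O+:8]\C)[OH:2]>>C=[C:1]([C:4]#[C:3][O:8]C)[OH:2]`, how high is the barrier, and how long are O2-C4 and C1-O2 at the transition state? The convention is fixed beforehand: energies are given in electronic energy at B3LYP-D3/TZVP in the gas phase, unless something else is named, and a barrier is counted from the reactant as the data set optimised it on its own. The energies are the RGD1 data set's own, at B3LYP-D3/TZVP; the set assigned the saddle point to this reaction with a trained classifier and reports no path followed from it at a DFT level; bond orders and charges are ours, at B3LYP-D3(BJ)/def2-SVP on the data set's geometries. The data set lists this step in the opposite direction: the side told here as the reactant is the one that it lists as the product, and the barrier told here is counted from the data set's own energies of the saddle point and of that side.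

What has to be known before anything else is which bonds change. The drawn structures tell that much. In the reactant the hydroxyl oxygen O2 is bonded to C4, the carbon that stands between C1 and C3. In the product O2 is bonded to C1. So O2-C4 breaks and C1-O2 forms, and the hydroxyl group changes places between two neighbouring carbons. The drawing changes around these two bonds as well. C3-C4 is drawn single in the reactant and triple in the product. C1-C4 and C3-O8 are drawn double in the reactant and single in the product. The formal charges on C3 and O8 are gone in the product. The three reacting atoms, C1, O2 and C4, form a ring of three atoms at the transition state.

What kind of saddle point would a solver picture without a computer? The forecaster reasoned that C3 acts as an alkoxy-substituted carbene centre that could pull the neighbouring pi electrons toward itself. It reasoned that C1 would be left short of electrons, so that O2 could bridge to it with a lone pair. The forecaster thought that the product should be the sounder arrangement, and it expected the step to release energy. The forecaster inferred that the bridge should be unsymmetrical, with the forming bond still long and the breaking bond only somewhat stretched. For the height, the forecaster argued that the methoxy group would damp the pull of C3, which should keep the barrier from vanishing. It thought that the oxygen lone pair and the nearness of O2 to C1 would keep the climb moderate.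

What does the bridge look like? The calculation gives O2-C4 at 1.60 Å and C1-O2 at 1.81 Å at the transition state. On the breaking bond: the forecast of 1.50 Å for O2-C4 was 0.10 Å too short, which counts as a hit. On the forming bond: the forecast of 1.90 Å for C1-O2 was 0.09 Å too long, which counts as a hit.

Lengths alone leave open how much bonding stands in the ring, and for that a definition is needed: charges are IAO charges and bond orders are Wiberg bond orders in the IAO basis, at B3LYP-D3(BJ)/def2-SVP on the data set's geometries. The calculation gives O2-C4 with a bond order of 0.63 at the transition state and C1-O2 with a bond order of 0.52. On the share of each: O2-C4 stands at 39% of its change in bond order, and C1-O2 stands at 43% of its change in bond order. On where that places the structure: the saddle point is central. What of the carbon skeleton beside the ring? There the calculation gives C3-C4 with a bond order of 1.65 at the transition state and C1-C4 with a bond order of 1.33. Does charge gather on the bridge? The calculation puts 0.23 e on C1 and -0.41 e on O2.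

How do the two sides compare in energy? The calculation gives a reaction energy of -38.9 kcal/mol in electronic energy at B3LYP-D3/TZVP in the gas phase (between the molecules of the two sides, each as the data set optimised it on its own).

How high is the climb, then? The calculation gives a 46.3 kcal/mol barrier in electronic energy at B3LYP-D3/TZVP in the gas phase (above the reactant as the data set optimised it on its own). On the height: the blind forecast of 21.0 kcal/mol for the barrier in electronic energy at B3LYP-D3/TZVP in the gas phase (above the reactant as the data set optimised it on its own) was 25.3 kcal/mol too low. For the way back the calculation gives a reverse barrier of 85.2 kcal/mol in electronic energy at B3LYP-D3/TZVP in the gas phase (above the product as the data set optimised it on its own).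

The answer: a barrier of 46.3 kcal/mol in electronic energy at B3LYP-D3/TZVP in the gas phase (above the reactant as the data set optimised it on its own); O2-C4 at 1.60 Å and C1-O2 at 1.81 Å at the transition state.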